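The phenoxy member: `c1ccc(O[C:8]([CH:7]=[C:10]=[O:5])=[O:4])cc1.C[C:3]#[CH:9]>>C[c:3]1[c:10](=[O:5])[cH:7][c:8](Oc2ccccc2)[o:4][cH:9]1`. The 4-pyridyl member: `c1cc([C:8]([CH:7]=[C:10]=[O:5])=[O:4])ccn1.C[C:3]#[CH:9]>>C[c:3]1[c:10](=[O:5])[cH:7][c:8](-c2ccncc2)[o:4][cH:9]1`.

The two reactions shown share their class: either one, taken from left to right as drawn, is a [4+2] cycloaddition of an alpha-oxoketene with an alkyne to a 4H-pyran-4-one.

Both reactions share one partner on the left-hand side, the alkyne `[CH:9]#[C:3]C`, in which C3 carries the methyl group and C9 is the terminal carbon. They also share a chain in the other molecule: O5 is double-bonded to C10, C10 is double-bonded to C7, C7 is singly bonded to C8, and C8 is double-bonded to O4. That molecule is `O=C=CC(=O)Oc1ccccc1` in the phenoxy member and `O=C=CC(=O)c1ccncc1` in the 4-pyridyl member. The right-hand side holds one molecule in each case, `Cc1coc(Oc2ccccc2)cc1=O` for the phenoxy member and `Cc1coc(-c2ccncc2)cc1=O` for the 4-pyridyl member. Each contains a new six-membered ring with one oxygen atom among its ring atoms.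

The changes as drawn are the same for both members. Two bonds form, O4-C9 and C10-C3, and they close the ring; no link between two atoms is gone. O4-C8 drops to a single bond, C7-C10 drops to a single bond, and C8-C7 rises to a double bond. C9-C3 is a triple bond on the left-hand side and a double bond on the right-hand side.

The one group that is changed is the one on C8. In the phenoxy member it is a phenoxy group, bound through its oxygen; in the 4-pyridyl member it is a 4-pyridyl group, bound through the ring carbon opposite the nitrogen. C8 takes part in neither new bond, and its neighbour O4 is one end of O4-C9. On both sides the group stands on C8, an atom whose bonds to O4 and C7 change.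

The level B3LYP-D3(BJ)/def2-SVP and electronic energy are common to the four reaction energies; lower means further towards the negative; at 1.0 kcal/mol or less apart, two reaction energies are too close to call; for both members the reaction energy is taken between the separate, relaxed molecules of the two sides, right-hand side less left-hand side; structures are not part of the comparison: reactants and products are the gas-phase ones in both media.

Taken in the gas phase, the reaction energy is -49.6 kcal/mol in the phenoxy member's case and -63.1 kcal/mol in the 4-pyridyl member's; the difference comes to 13.5 kcal/mol, and the lower value belongs to the 4-pyridyl member.

In a conductor-like polarizable continuum model of toluene, -49.4 kcal/mol is computed as the reaction energy of the phenoxy member, -62.4 kcal/mol as that of the 4-pyridyl member; the two differ by 13.0 kcal/mol, with the 4-pyridyl member the lower.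

The difference, the 4-pyridyl member's reaction energy less the phenoxy member's, is itself a reaction energy: that of a formal exchange, the 4-pyridyl member's reaction run forwards and the phenoxy member's run backwards.

From the gas phase to the conductor-like model of toluene, +0.2 kcal/mol is the shift of the phenoxy member's reaction energy and +0.7 kcal/mol that of the 4-pyridyl member's: the difference goes from -13.5 kcal/mol to -13.0 kcal/mol, a change of 0.5 kcal/mol.

The count for this class covers 333 pairs built from 229 reactions: a reaction energy shifts by 0.6 kcal/mol in the median, a difference by 0.2 kcal/mol (sizes only); eight in ten differences change by 0.5 kcal/mol at most; for the 217 pairs that can be ranked in the gas phase, the ranking in the conductor-like model of toluene is the same in 207, reversed in none and too close to call in 10; that count includes this pair.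

For a pair of the class that was not counted, estimate the difference in the conductor-like model of toluene by the one in the gas phase; eight times out of ten the two lie within 0.5 kcal/mol; of the 217 ranked pairs the ranking survives in 207; the 0.2 kcal/mol of a difference compares with 0.6 kcal/mol for a reaction energy on its own: at least double; agreement between the two settings is counted; the accuracy of the continuum model is a separate matter.

Held against that rule, this pair's difference changes by 0.5 kcal/mol, within the rule's 0.5 kcal/mol; in the gas phase as in the conductor-like model of toluene, the lower reaction energy belongs to the 4-pyridyl member.

How often such an estimate holds was counted on some computed cases of the class; for further cases it may hold less often.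

B3LYP-D3(BJ)/def2-SVP puts the gas-phase reaction energies too low: on the same geometries ωB97M-V/def2-TZVP gives -44.3 kcal/mol for the phenoxy member and -56.1 kcal/mol for the 4-pyridyl member.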